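`[Rh+2:4]<-1<-2<-3<-4([O:5]C(=[O:6])C)(<-[n:1]5c6c(cccc6)cc(CCC)c5-c5[cH:3]n(nn5)-c5ccc(F)cc5)<-[cH]5[cH]1[cH]4[cH]2[cH-]35`

A: Both sides of this step keep the quinoline with its propyl group, the triazole with its fluorophenyl, and the carbon ring on the metal, and N1 and O5 stay on Rh4 throughout.

B: Here is the step. `[Rh+2:4]<-1<-2<-3<-4([O:5]C(=[O:6])C)(<-[n:1]5c6c(cccc6)cc(CCC)c5-c5[cH:3]n(nn5)-c5ccc(F)cc5)<-[cH]5[cH]1[cH]4[cH]2[cH-]35>>[Rh+2:4]<-1<-2<-3<-4<-5(<-[O:5]=C(C)[OH:6])(<-[cH-]6[cH]1[cH]2[cH]3[cH]46)[c:3]1n(-c2ccc(F)cc2)nnc1-c1c(cc2c(cccc2)[n:1]51)CCC`

A: The origin of both energies and geometries is the neural network potential OrbMol v2.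

B: What does the metal hold before anything happens?

A: The ligands of Rh4 at the start include cyclopentadienyl and acetate. The quinoline joins them through N1, and the triazole sits on the carbon beside that nitrogen.

B: Which atoms move?

A: As drawn, Rh4-C3 and H3-O6 form, and C3-H3 breaks. C3 is the triazole carbon that carries H3, and it stands between the carbon bearing the quinoline and the nitrogen bearing the fluorophenyl. O6 is the acetate oxygen away from the metal, and O5 is the one on it.

B: What kind of step is that?

A: The drawing shows a metalation of an aromatic carbon by rhodium, with the proton passed to a bound carboxylate.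

B: What does the drawing give after it?

A: A ring closed through Rh4, N1 and C3, with quinoline and triazole carbons between them, and acetic acid held on Rh4 by its carbonyl oxygen, O5.

B: Where does C3 sit at the start, relative to the metal?

A: It is not drawn, but at the start C3 is in contact with Rh4.

B: The drawing places charges on the metal and on a ring carbon. What is the total?

A: The complex holds a single positive charge, and the counterion was left out.

B: Now the shape at the three points, beginning with the bonds in play.

A: At the transition state Rh4-C3 measures 2.18 Å; it is 2.56 Å in the reactant form and 2.00 Å in the product form. In the reactant form C3-H3 is 1.08 Å, at the transition state 1.32 Å. H3-O6 is 1.29 Å at the saddle and 0.98 Å in the product form.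

B: Along what line does the hydrogen travel between its two partners?

A: At the saddle point the angle C3-H3-O6 comes to 175°.

B: And the bonds that stay?

A: In the reactant form Rh4-N1 is 2.09 Å, at the saddle point 2.12 Å, in the product form 2.13 Å. In the reactant form Rh4-O5 is 2.03 Å, at the saddle point 2.07 Å, in the product form 2.14 Å.

B: What about the angles at the metal?

A: At the transition state the angle N1-Rh4-C3 is 78°, in the product form 77°. The angle O5-Rh4-C3 measures 96° in the transition state.

B: Now the energies. What stands behind them?

A: OrbMol v2 imitates ωB97M-V/def2-TZVPD, and a small network trained at this level on like steps corrected its electronic energies.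

B: What do those numbers leave out?

A: The electronic energies include no zero-point energy, and a hydrogen moves in this step.

B: Which form serves as the zero?

A: The barrier is counted from the form with a free carboxylate arm, not from the chelate. Gas-phase electronic energy is meant, counted from the starting minimum.

B: The step takes a climb of 8.6 kcal/mol to the saddle point.

A: The barrier comes from a single starting conformer.

B: And where does it end?

A: Counted from the start, the final form is 9.1 kcal/mol lower. The product form then faces 17.7 kcal/mol for the reverse step.

B: What stays outside this picture?

A: This is one step of the cycle, from a complex taken as formed.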